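`C[Si:7](C)(C)[C:5](c1cccc(Cl)c1)=[O:2]`

The question is which bonds change at the reacting atoms of this step and what its barrier comes to. Three groups sit on C5 in `C[Si:7](C)(C)[C:5](=[O:2])c1cccc(Cl)c1`: the trimethylsilyl group, attached through Si7; the oxygen O2, joined by a double bond; and a benzene ring carrying a chlorine atom at the meta position. The reaction as drawn is `C[Si:7](C)(C)[C:5](c1cccc(Cl)c1)=[O:2]>>C[Si:7](C)(C)[O:2][C:5]c1cccc(Cl)c1`. As drawn, from left to right, this step is a 1,2-shift of silicon from carbon to oxygen in an acylsilane.

C5 carries no hydrogen. O2 has C5 as its one neighbour and bears no other group. Si7 has four neighbours, three methyl carbons and C5, and it has no bond to O2 in the reactant. The ring is joined to C5 directly, with no atom between them, and one ring carbon separates the carbon attached to C5 from the carbon that carries the chlorine atom. No atom of the reactant is drawn with a formal charge.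

Three bonds change, all among Si7, C5 and O2. Si7-O2 forms, a new bond from silicon to oxygen. Si7-C5 breaks, and silicon is lost from the carbon that held it. C5-O2 drops to a single bond. The three methyl groups, the ring and the chlorine atom keep their bonds as drawn.

The product `C[Si:7](C)(C)[O:2][C:5]c1cccc(Cl)c1` is an isomer of the reactant, also drawn with no formal charge. O2 now bears Si7 and C5. C5 now bears just O2 and the ring. It is drawn with two bonds and no hydrogen, a carbene carbon.

Both barriers are electronic energies in the gas phase, counted from the reactant at its lowest located minimum, on geometries from B3LYP-D3(BJ)/def2-SVP. -0.3 kcal/mol: by so much this step's barrier moves from M06-2X/def2-TZVP, 29.2 kcal/mol, to ωB97M-V/def2-TZVP, 28.9 kcal/mol. Over 77 steps of the class, computed alike, that change has a median of -0.2 kcal/mol; its middle eight tenths run from -0.4 kcal/mol to 0.0 kcal/mol: this step lies inside that span. The class's median move, -0.2 kcal/mol, is small: what counts on a next step of this class computed alike is the allowance: the barrier at M06-2X/def2-TZVP with the median added came within 0.2 kcal/mol of the barrier at ωB97M-V/def2-TZVP in eight of ten or more of these steps. For this step too the sum came within the allowance: 29.0 kcal/mol, 0.1 kcal/mol from its barrier at ωB97M-V/def2-TZVP; taken as it is, the barrier at M06-2X/def2-TZVP misses that at ωB97M-V/def2-TZVP by 0.3 kcal/mol; this step is itself among the 77 steps counted.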